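Notes to self, reading the drawing first. In `[F:1][C:6][F:4].CC(C)(c1ccc(Cl)cc1)[C:3]#[CH:9]>>CC(C)(c1ccc(Cl)cc1)[C:3]1=[CH:9][C@:6]1([F:1])[F:4]`, C6 carries two fluorines, F1 and F4, and nothing else, while the alkyne carbons carry a hydrogen on C9 and a quaternary carbon on C3. As drawn, from left to right, this step is an addition of a singlet carbene to an alkyne (a cyclopropene forms).

The carbene `[F:1][C:6][F:4]` has three atoms: C6 in the middle, bonded to F1 and to F4, with no other substituent. As drawn, C6 has only these two bonds and carries no formal charge. The alkyne `CC(C)(c1ccc(Cl)cc1)[C:3]#[CH:9]` is terminal. C9 is the end carbon and bears one hydrogen. C3 is the inner alkyne carbon, and it is bonded to the quaternary carbon. That carbon bears two methyl groups and a phenyl ring, and the ring has a chlorine para to the point of attachment. No carbon of the phenyl ring is bonded to C3 directly; the quaternary carbon stands between them. So the two alkyne carbons differ as drawn: a hydrogen on one, a carbon substituent on the other. The methyl groups, the phenyl ring and the chlorine are drawn the same on both sides of the arrow.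

Now the changes. Two bonds form, C6-C9 and C6-C3, one from the carbene carbon to each alkyne carbon. No bond breaks as drawn. C3-C9 is a triple bond in the alkyne and a double bond in the product. The two reactants give one product, and every atom on the left of the arrow is also on the right.

New in `CC(C)([C:3]1=[CH:9][C:6]1([F:1])[F:4])c1ccc(Cl)cc1` is a three-membered ring, a cyclopropene. Its corner C6 now bears F1 and F4 beside its two ring bonds, C9 keeps its hydrogen, and C3 keeps the quaternary carbon.

In this class two molecules meet at the saddle point; level, geometries and harmonic frequencies: B3LYP-D3(BJ)/def2-SVP; ideal gases, 298.15 K, 1 atm each; barriers count from the separated molecules. Added here are the changes in zero-point energy and thermal enthalpy and the entropy term, which is minus the temperature times the change in entropy. This reaction's barrier: 5.7 kcal/mol in electronic energy, 17.5 kcal/mol in free energy; the correction is +11.8 kcal/mol. Two molecules become one unit at the saddle point, so free motion turns into vibration: the entropy term alone comes to +11.5 kcal/mol. Over 35 counted reactions of the class: a median of +11.8 kcal/mol, +10.7 kcal/mol to +12.3 kcal/mol for four in five; here it lies inside that range. Adding 11.8 kcal/mol to the electronic barrier of each of these reactions gave the one in free energy to within 1.1 kcal/mol in at least four cases in five: the margin to keep. For this reaction the sum is 17.5 kcal/mol, the computed barrier 17.5 kcal/mol: a gap of 0.0 kcal/mol, inside the margin.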